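The bonds at stake are those of `CO[C:7]([CH:8]=[CH2:5])=[CH2:6].C[C:3](C)=[S:4]>>CO[C:7]1=[CH:8][CH2:5][C:3](C)(C)[S:4][CH2:6]1`: C5-C3 and C6-S4 form in the same step. Among the bonds already drawn in the starting molecules, C3-S4, C5-C8 and C7-C6 each drop to a single bond, and C8-C7 rises to a double bond. The product, `COC1=CCC(C)(C)SC1`, carries a six-membered ring with one sulfur atom and keeps one carbon-carbon double bond. The diene in this reaction is `C=CC(=C)OC` and its partner is `CC(C)=S`. The second member of the pair starts from the diene `C=CC(=C)C` and the same partner, and ends in `CC1=CCC(C)(C)SC1`.

The one change is the group on C7: methoxy in the first reaction, methyl in the second. C7 takes part in neither new bond. It is joined to C6, which receives the new bond to S4, and to C8, which stands between it and C5. The group thus sits next to one bond-forming atom, C6, and two bonds away from the other, C5. What does the exchange of groups do to the barrier? Does C6-S4, beside the group, respond to it, or C5-C3, at the other end of the diene? Do the two bonds keep the same balance with each group? And does the end point of the step move?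

The level is ωB97M-V/def2-TZVP//B3LYP-D3(BJ)/def2-SVP in the gas phase, the energies are given in electronic energy and a barrier is counted from the separated molecules, unless something else is named. From the methyl member to the methoxy member the barrier in electronic energy above the separated molecules at ωB97M-V/def2-TZVP//B3LYP-D3(BJ)/def2-SVP in the gas phase goes up by 1.6 kcal/mol, from 15.4 kcal/mol to 17.0 kcal/mol.

Now the two transition states, bond by bond. By bond order is meant the Wiberg bond order in the IAO basis, at B3LYP-D3(BJ)/def2-SVP. The bond beside the group comes up for inspection, C6-S4, and with it its partner. The optimised structures have 2.23 Å for C5-C3 and 2.50 Å for C6-S4 at the transition state of the methoxy member, against 2.29 Å for C5-C3 and 2.51 Å for C6-S4 at the transition state of the methyl member. The two members are about the same in the C6-S4 distance, the mean share of their change in bond order that the two forming bonds have made and the synchronicity, all at the transition state. The other new bond is C5-C3, at the opposite end of the diene, and there C5-C3 at the transition state of the methoxy member, 2.23 Å, is shorter than that bond at the transition state of the methyl member, 2.29 Å. Which of the two new bonds has come further within each member? C5-C3 and C6-S4 are about equally far along at the transition state of the methoxy member, and at the transition state of the methyl member, C6-S4 and C5-C3 are about equally far along. Where does the saddle point lie on the path? The transition state is early in both members. Where does the step end? The reaction energy in electronic energy between the separate, relaxed molecules of the two sides at ωB97M-V/def2-TZVP//B3LYP-D3(BJ)/def2-SVP in the gas phase for the methyl member, -40.2 kcal/mol, and that for the methoxy member, -39.5 kcal/mol, are about the same. The last comparison returns to the barrier: the barrier in electronic energy above the separated molecules at B3LYP-D3(BJ)/def2-SVP in the gas phase for the methyl member, 8.7 kcal/mol, is lower than that for the methoxy member, 9.9 kcal/mol.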